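Let us begin with the frontier orbitals of the two molecules on the board, and here is the step they take part in: `C[C:8](C#N)=[N+:3]=[N-:1].CC[C:9](C)=[S:7]>>CC[C@@:9]1(C)[N:1]=[N:3][C@:8](C)(C#N)[S:7]1`. Partner A is `C[C:8](C#N)=[N+:3]=[N-:1]`, which bears N1, N3 and C8, and partner B is `CC[C:9](C)=[S:7]`, which bears S7 and C9. Which orbitals do you have to work with? Partner A brings the HOMO of partner A at -6.7 eV at B3LYP-D3(BJ)/def2-SVP and the LUMO of partner A at -2.4 eV at B3LYP-D3(BJ)/def2-SVP. Partner B brings the HOMO of partner B at -5.8 eV at B3LYP-D3(BJ)/def2-SVP and the LUMO of partner B at -1.9 eV at B3LYP-D3(BJ)/def2-SVP. Which pairing has the gap to look at? The gap from the HOMO of partner A to the LUMO of partner B at B3LYP-D3(BJ)/def2-SVP, 4.8 eV, is larger than the gap from the HOMO of partner B to the LUMO of partner A at B3LYP-D3(BJ)/def2-SVP, 3.4 eV.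

Now turn to the structures. The step drawn here, read from left to right, is a 1,3-dipolar cycloaddition of a diazo compound to a thiocarbonyl group. Look at the atoms that react. C8 carries a methyl group and a cyano group and is doubly bonded to N3, which bears a formal positive charge, and N1 at the end of the chain bears a formal negative charge. C9 carries a methyl group and an ethyl group and is doubly bonded to S7. What has to change? Two bonds form, C8-S7 and N1-C9. C8-N3 drops to a single bond, and S7-C9 drops to a single bond. The product, `CC[C@@]1(C)N=N[C@](C)(C#N)S1`, is a five-membered ring. What is open? You want to know how far each new bond has come at the saddle point, whether one of them runs ahead of the other, and where that point lies between the two ends.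

Take the lengths. The optimised saddle structure has 2.50 Å for C8-S7 and 2.17 Å for N1-C9 at the transition state. For comparison, the finished ring has C8-S7 at 1.84 Å at the product end of the path and N1-C9 at 1.48 Å. Lengths alone leave you with two different atom pairs, so go to bond orders. Here the bond orders are of Wiberg's kind, in the IAO basis and the charges are IAO charges, at B3LYP-D3(BJ)/def2-SVP. The saddle structure shows a C8-S7 bond order of 0.30 at the transition state and an N1-C9 bond order of 0.33. And the bonds already present in the reactants? They stand at a C8-N3 bond order of 1.24 at the transition state, an S7-C9 bond order of 1.50 and an N3-N1 bond order of 2.27. How far along is the step? On average the two forming bonds stand at 32% of their change in bond order. Does one new bond run ahead? Along the path N1-C9 and C8-S7 change together. This is an early transition state, and the path has a single stage.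

Now you need energies. The level is ωB97M-V/def2-TZVP//B3LYP-D3(BJ)/def2-SVP in the gas phase, the energies are given in electronic energy and a barrier is counted from the separated molecules, unless something else is named. How high is the climb? The calculation arrives at a barrier that comes to 7.5 kcal/mol above the separated molecules, in electronic energy at ωB97M-V/def2-TZVP//B3LYP-D3(BJ)/def2-SVP in the gas phase. What does it cost to bend each partner into shape, and what comes back when they meet? The 16.1 kcal/mol of electronic energy to distort partner A, the 5.3 kcal/mol of electronic energy to distort partner B and the electronic interaction energy of -17.7 kcal/mol between them add up to the barrier of 3.7 kcal/mol in electronic energy above the separated molecules at B3LYP-D3(BJ)/def2-SVP in the gas phase. Where does the step end? It ends with a reaction energy that comes to -33.8 kcal/mol between the separate, relaxed molecules of the two sides, in electronic energy at ωB97M-V/def2-TZVP//B3LYP-D3(BJ)/def2-SVP in the gas phase.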